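Which bonds have to be made and which broken in `CO[B:6](OC)[CH2:2]/[CH:9]=[CH:7]/Cl.FC(F)C[CH:1]=[O:3]>>CO[B:6](OC)[O:3][C@@H:1](CC(F)F)[C@H:7](Cl)[CH:9]=[CH2:2]`? C7-C1 and B6-O3 have to be made, and C2-B6 has to be broken.

As drawn, from left to right, this step is an allylboration of an aldehyde.

What are the two molecules? In the boron compound, B6 carries two methoxy groups and is joined to the methylene carbon C2. C2 is bonded to C9, and C9 is joined by a double bond to C7. C7 bears one hydrogen and the chlorine atom, and the chlorine stands trans to C2 across that double bond. In the aldehyde, the carbonyl carbon C1 is double-bonded to O3. C1 also bears one hydrogen and a methylene group, and that methylene group carries the difluoromethyl group.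

Which atoms meet? C7, the chlorine-bearing end of the double bond, forms the new bond C7-C1 to the carbonyl carbon. B6 forms the new bond B6-O3 to the carbonyl oxygen. C2-B6 breaks in the same step.

What happens to the other bonds between the reacting atoms? C9-C2 rises to a double bond, C7-C9 drops to a single bond and O3-C1 drops to a single bond. The chlorine atom stays on C7 throughout.

What shape do the reacting atoms take? At the saddle point, B6, C2, C9, C7, C1 and O3 form a ring of six atoms, in a boat.

What is new in the product? C7 now bears C1 beside its chlorine and hydrogen, and C9 and C2 make up a vinyl group on C7. O3 links C1 to B6, which now bears three oxygen atoms. C1 and C7 are drawn as neighbouring stereocentres.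

Electronic energies in the gas phase, barriers from the separated molecules; both levels on geometries from B3LYP-D3(BJ)/def2-SVP.

This step's barrier is 16.7 kcal/mol at B3LYP/def2-SVP and 6.7 kcal/mol at B3LYP-D3(BJ)/def2-SVP: it moves by -10.0 kcal/mol.

That move has a median of -9.0 kcal/mol in its class (56 steps computed alike) and runs from -10.0 kcal/mol to -7.9 kcal/mol in eight of ten: this step lies at the lower edge of that span.

The barrier at B3LYP/def2-SVP with the class's median added came within 1.1 kcal/mol of the barrier at B3LYP-D3(BJ)/def2-SVP in eight of ten or more of these steps: allow for as much on a next step of the class.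

Tried on this step: 7.7 kcal/mol expected, 6.7 kcal/mol found at B3LYP-D3(BJ)/def2-SVP: off by 1.0 kcal/mol, inside the allowance.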